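In `Cl[C:7]([CH:8]=[CH2:2])=[CH2:3].FC(F)[CH:6]=[O:9]>>FC(F)[C@H:6]1[CH2:2][CH:8]=[C:7](Cl)[CH2:3][O:9]1`, chlorine sits on C7, an inner diene carbon bonded to the methylene end C3, and C8, bonded to the methylene end C2, carries a hydrogen. On the other partner a difluoromethyl group sits on the carbonyl carbon C6, which also bears a hydrogen and the oxygen O9. As drawn, from left to right, this step is a hetero-Diels-Alder reaction of a diene with a heterodienophile. C2-C6 forms and C3-O9 forms, closing a ring of six atoms. C8-C7 rises to a double bond. C2-C8 drops to a single bond, C7-C3 drops to a single bond and C6-O9 drops to a single bond.

From the structures one would expect the difluoromethyl group to make C6 a good electrophile. That should bring the barrier somewhat below that of an all-carbon counterpart. The forecaster pictured three pi bonds traded for two sigma bonds and a new pi bond. The forecaster reasoned that the strong carbon-oxygen pi bond would make the step less exothermic than an all-carbon counterpart, yet it expected a clearly downhill step.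

For what follows, unless the sentence names something else, read every energy as electronic energy at ωB97M-V/def2-TZVP on geometries from B3LYP-D3(BJ)/def2-SVP in the gas phase and every barrier as measured from the separated molecules. The transition state on this path is endo, and its reacting atoms form a ring of six. The calculation finds a 21.2 kcal/mol barrier at ωB97M-V/def2-TZVP//B3LYP-D3(BJ)/def2-SVP in the gas phase, in electronic energy, above the separated molecules. The blind forecast of 20.0 kcal/mol for the barrier in electronic energy above the separated molecules at ωB97M-V/def2-TZVP//B3LYP-D3(BJ)/def2-SVP in the gas phase proved 1.2 kcal/mol too low, which counts as a hit.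

That figure depends on where the count starts. Referred to the other starting point, the same saddle point carries a 22.7 kcal/mol barrier at ωB97M-V/def2-TZVP//B3LYP-D3(BJ)/def2-SVP in the gas phase, in electronic energy, above the complex of the two partners. The two zeros can also be compared at the level that supplied the geometries. Counted from the complex of the two partners the barrier in electronic energy at B3LYP-D3(BJ)/def2-SVP in the gas phase is 3.5 kcal/mol higher than counted from the separated molecules. One caution: in a basis of this size each partner borrows the other's basis functions once the two are close, which lowers the complex and the transition state by a few kcal/mol against the separated molecules (basis-set superposition).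

The next thing to vary is the level, on unchanged structures. Taken in turn, level after level on the same structures (the saddle point and the minima on both sides, from B3LYP-D3(BJ)/def2-SVP), the barrier in electronic energy above the separated molecules in the gas phase reads 15.3 kcal/mol at B3LYP-D3(BJ)/def2-SVP, 21.3 kcal/mol at B3LYP/6-31G(d), 14.2 kcal/mol at B3LYP-D3(BJ)/6-31G(d), 22.2 kcal/mol at ωB97X-D/def2-TZVP and 21.2 kcal/mol at ωB97M-V/def2-TZVP. Each entry can be set against the geometry's own level. There, in electronic energy in the gas phase, the change from B3LYP-D3(BJ)/def2-SVP to B3LYP/6-31G(d)//B3LYP-D3(BJ)/def2-SVP raises the barrier, counted from the separated molecules, by 6.0 kcal/mol. Restoring the dispersion term on the small basis, in electronic energy in the gas phase, the change from B3LYP-D3(BJ)/def2-SVP to B3LYP-D3(BJ)/6-31G(d)//B3LYP-D3(BJ)/def2-SVP lowers the barrier, counted from the separated molecules, by 1.1 kcal/mol. With the triple-zeta basis, in electronic energy in the gas phase, the change from B3LYP-D3(BJ)/def2-SVP to ωB97X-D/def2-TZVP//B3LYP-D3(BJ)/def2-SVP raises the barrier, counted from the separated molecules, by 6.9 kcal/mol.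

Continuum media come last. At B3LYP-D3(BJ)/def2-SVP, in electronic energy, a conductor-like polarizable continuum model of acetonitrile in place of the gas phase moves the barrier, counted from the separated molecules, by 0.3 kcal/mol: the two values count as about the same; at B3LYP-D3(BJ)/def2-SVP, in electronic energy, the SMD (solvation model based on density) continuum model of acetonitrile in place of the gas phase lowers the barrier, counted from the separated molecules, by 1.1 kcal/mol. For the other solvent, at B3LYP-D3(BJ)/def2-SVP, in electronic energy, a conductor-like polarizable continuum model of toluene in place of the gas phase moves the barrier, counted from the separated molecules, by 0.1 kcal/mol: the two values count as about the same; at B3LYP-D3(BJ)/def2-SVP, in electronic energy, the SMD (solvation model based on density) continuum model of toluene in place of the gas phase moves the barrier, counted from the separated molecules, by 0.6 kcal/mol: the two values count as about the same.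

The step leads to the dihydropyran ring. The calculation assigns it a -34.3 kcal/mol reaction energy at ωB97M-V/def2-TZVP//B3LYP-D3(BJ)/def2-SVP in the gas phase, in electronic energy, between the separate, relaxed molecules of the two sides. The blind forecast of -22.0 kcal/mol for the reaction energy in electronic energy between the separate, relaxed molecules of the two sides at ωB97M-V/def2-TZVP//B3LYP-D3(BJ)/def2-SVP in the gas phase proved 12.3 kcal/mol too high. The path's end points show a -31.2 kcal/mol reaction energy at ωB97M-V/def2-TZVP//B3LYP-D3(BJ)/def2-SVP in the gas phase, in electronic energy, between the minima at the two ends of the path. These end points also carry a -29.6 kcal/mol reaction energy at B3LYP-D3(BJ)/def2-SVP in the gas phase, in electronic energy, between the minima at the two ends of the path.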